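In `C[CH:1]=[O:2].C[CH:8](C)[CH:3]=O>>C[C@H:1]([O:2][CH:3]=O)[CH:8](C)C`, C8-C1 forms, C3-O2 forms, C8-C3 breaks and C1-O2 drops to a single bond. The class of this step gathers steps that start from two molecules, drawn from a public data set and recomputed alike, in each of which, as here, a carbon-carbon bond forms, a carbon-oxygen bond forms, a carbon-carbon bond breaks and a carbon-oxygen double bond becomes a single bond. Of a structure only the changing bonds, and which of them have an atom in common, decide on membership; 10 non-hydrogen atoms is the largest member's size.

What are the two molecules? `C[CH:1]=[O:2]` is acetaldehyde: C1 is its carbonyl carbon, bearing a methyl group and a hydrogen, and O2 is its carbonyl oxygen. `C[CH:8](C)[CH:3]=O` is isobutyraldehyde: C3 is its carbonyl carbon, bearing a hydrogen and an oxygen of its own, and C8, bonded to C3, bears two methyl groups and a hydrogen.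

Where do the reacting atoms meet? Each of the four changing bonds joins two of the atoms C1, O2, C3 and C8, and each of these atoms stands in two of those bonds. At the saddle point they form a ring of four atoms.

What is new in the product? `C[CH:8](C)[C@H:1](C)[O:2][CH:3]=O` is a formate ester: O2 now links C3, the formate carbon, to C1, and C1 is a stereocentre bearing a methyl group, a hydrogen, O2 and the isopropyl group attached through C8.

The geometries come from B3LYP-D3(BJ)/def2-SVP; the barriers, electronic energies in the gas phase, count from the separated molecules. 68.6 kcal/mol at M06-2X/def2-TZVP, 70.3 kcal/mol at ωB97M-V/def2-TZVP: this step's barrier moves by +1.7 kcal/mol between the two. Of its class 73 steps are computed alike: for them that move has a median of +0.9 kcal/mol, and eight of ten lie between -0.5 kcal/mol and +1.5 kcal/mol: this step lies over the upper end of that span. A median move of +0.9 kcal/mol is less than the scatter around it: the allowance counts for more than the median; for a next step of this class computed alike, add the class's median to its barrier at M06-2X/def2-TZVP and allow 1.4 kcal/mol either way for the barrier at ωB97M-V/def2-TZVP: eight of ten or more of the counted steps lay inside. This step's own barriers, 68.6 kcal/mol at M06-2X/def2-TZVP and 70.3 kcal/mol at ωB97M-V/def2-TZVP, differ by 1.7 kcal/mol; once the median is added the distance is 0.8 kcal/mol (the sum: 69.5 kcal/mol): within the allowance; the allowance is the greater distance from the median to an end of the span, so a step past the end nearer the median may still lie within it. This step belongs to the 73 steps counted.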